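The bonds to make in `COc1cccc[n:2]1.C[C:6](=[O:3])[O:4][OH:7]>>COc1cccc[n+:2]1[O-:7].C[C:6]([OH:3])=[O:4]` are N2-O7 and H7-O3, and the bonds to break are O7-H7 and O7-O4. As drawn, from left to right, this step is an oxidation of a pyridine at nitrogen to its N-oxide by a peracid. One molecule is a pyridine, a six-membered ring with N2 as its one nitrogen. N2 carries no hydrogen and no charge, and both of its neighbours are ring carbons. One of those carbons bears a methoxy group. The other molecule is peracetic acid. Its C6 bears a methyl group, is double-bonded to O3 and single-bonded to O4. O4 is joined to O7, and O7 bears H7 and nothing else. O7 stands in three of the four bonds to make or break, and H7 stands in two of them. In the same step O7 passes from O4 to N2, and H7 passes from O7 to O3. At C6, the C6-O3 bond drops to a single bond and the O4-C6 bond rises to a double bond. The ring product now bears O7 on N2, with a formal plus charge on N2 and a formal minus charge on O7. The second product is acetic acid, in which O3 bears the former H7 and O4 is the carbonyl oxygen. Both barriers count from the separated molecules, at B3LYP-D3(BJ)/def2-SVP, with geometries and harmonic frequencies of that level, as ideal gases at 298.15 K and 1 atm each; in this class two molecules meet at the saddle point. A free energy of activation holds more than the electronic barrier: the changes in zero-point energy and thermal enthalpy, and the entropy change times minus the temperature. In free energy the barrier of this step reads 24.7 kcal/mol, in electronic energy 13.5 kcal/mol: they differ by the correction, +11.2 kcal/mol. By itself the entropy term is +11.3 kcal/mol: two molecules that moved freely are one unit at the saddle point, and that motion is now vibration. With 58 of the class's steps counted the median correction is +10.2 kcal/mol; four in five range from +9.7 kcal/mol to +12.4 kcal/mol; the step told here lies inside that range. Once 10.2 kcal/mol was added, the electronic barrier came within the margin, 2.2 kcal/mol, of the barrier in free energy in at least four of five counted steps; estimate a further step likewise. Here: 13.5 kcal/mol plus 10.2 kcal/mol makes 23.7 kcal/mol, against 24.7 kcal/mol computed: 1.0 kcal/mol apart, inside the margin. On the same geometries the more reliable ωB97M-V/def2-TZVP gives this step an electronic barrier of 25.8 kcal/mol.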